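`CC(=O)O[C@H:6]1[S:7][CH:9]=[C:4]1C>>CC(=O)O/[CH:6]=[C:4](\C)[CH:9]=[S:7]`

`CC(C)O[C@@H:6]1[C:4](C)=[CH:9][S:7]1>>CC(C)O/[CH:6]=[C:4](\C)[CH:9]=[S:7]`

The two reactions shown share their class: either one, taken from left to right as drawn, is a four-electron ring opening of a 2H-thiete.

The single change between the two structures is the group on C6: an acetoxy group in the acetoxy member, an isopropoxy group in the isopropoxy member. On the left-hand side of each reaction stands a four-membered ring of C6, S7, C9 and C4, with a double bond between C9 and C4. On the right-hand side stands an open chain, the ring gone, that runs from C6 through C4 and C9 to S7. S7-C6 breaks. S7-C9 rises to a double bond, C4-C6 rises to a double bond, and C9-C4 drops to a single bond. The changed group sits on an atom whose bonds change, on both sides: it is bonded through its oxygen to C6, on the left-hand side the ring carbon bonded to S7, on the right-hand side a carbon of the double bond to C4.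

Reactants and products keep the structures optimised at B3LYP-D3(BJ)/def2-SVP, at whichever level their energy is computed; which member has the lower, that is the more negative, reaction energy is said only for differences above 1.0 kcal/mol; only the level changes; the reaction energies stay electronic and in the gas phase; for both members the reaction energy is taken between the reactant and the product, each at its lowest located minimum, right-hand side less left-hand side.

At B3LYP-D3(BJ)/def2-SVP the acetoxy member shows a reaction energy of -13.4 kcal/mol, the isopropoxy member one of -15.8 kcal/mol: the isopropoxy member is lower in reaction energy by 2.4 kcal/mol.

The acetoxy member has a reaction energy of -6.0 kcal/mol at ωB97M-V/def2-TZVP, the isopropoxy member one of -9.6 kcal/mol, so that the isopropoxy member lies 3.6 kcal/mol lower.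

Run the isopropoxy member's reaction forwards and the acetoxy member's backwards, on paper: the energy of that exchange is the isopropoxy member's reaction energy less the acetoxy member's.

On going from B3LYP-D3(BJ)/def2-SVP to ωB97M-V/def2-TZVP the reaction energy of the acetoxy member shifts by +7.4 kcal/mol, the one of the isopropoxy member by +6.2 kcal/mol; the difference between the two changes by 1.2 kcal/mol, from -2.4 kcal/mol to -3.6 kcal/mol.

The count for this class covers 54 pairs built from 45 reactions: this change of level shifts a reaction energy by 6.2 kcal/mol and the difference within a pair by 1.0 kcal/mol, median sizes; in eight pairs out of ten the difference changes by at most 1.8 kcal/mol; a lower member can be named at B3LYP-D3(BJ)/def2-SVP in 40 pairs: at ωB97M-V/def2-TZVP the same member is lower in 35, the other in none, and the call is too close in 5; that count includes this pair.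

In the case of one more pair from this class, the difference at B3LYP-D3(BJ)/def2-SVP serves as the estimate at ωB97M-V/def2-TZVP, to within 1.8 kcal/mol eight times out of ten; of the 40 ranked pairs the ranking survives in 35; single reaction energies are shifted at least twice as much, 6.2 kcal/mol against 1.0 kcal/mol in the median; the counts compare one setting with the other and give no verdict on either level.

Carried over unchanged, this pair's difference would be off by 1.2 kcal/mol, within the 1.8 kcal/mol allowed; the ranking is the same both times: the isopropoxy member lies lower at B3LYP-D3(BJ)/def2-SVP and at ωB97M-V/def2-TZVP.

How often such an estimate holds was counted on some computed cases of the class; for further cases it may hold less often.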